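The bonds to be made and the bond to be broken are named by the atom labels in the reaction as drawn: `C1CO[B:4]([CH2:3][CH:5]=[CH2:1])O1.C1COC([CH:2]=[O:8])O1>>C1COC([C@@H:2]([CH2:1][CH:5]=[CH2:3])[O:8][B:4]2OCCO2)O1`. The step drawn here, read from left to right, is an allylboration of an aldehyde.

C1-C2 forms, B4-O8 forms, and C3-B4 breaks. Three further bonds change in the same step: O8-C2 drops to a single bond, C1-C5 drops to a single bond, and C5-C3 rises to a double bond.

The boron partner is the allyl boronic ester of ethylene glycol. Its boron atom, B4, stands in a five-membered ring with two oxygen atoms and two methylene carbons, and its third bond runs to the methylene carbon C3. C3 is joined to C5, which bears one hydrogen and carries a double bond to C1, the terminal methylene carbon of the allyl group.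

The other partner is an aldehyde. Its carbon, C2, bears one hydrogen and a double bond to O8, and its third bond runs to a carbon of a five-membered dioxolane ring. That ring carbon stands between the two ring oxygens and carries one hydrogen.

At the saddle point, the reacting atoms C1, C2, O8, B4, C3 and C5 form a ring of six atoms, in the shape of a boat.

In the product, C2 is a stereocentre bearing hydrogen, O8, C1 and the dioxolane carbon. The allyl group is attached through C1 and ends in the methylene carbon C3. B4 now bears three oxygen atoms: O8 and the two of its ring.

The geometries come from B3LYP-D3(BJ)/def2-SVP; the barriers, electronic energies in the gas phase, count from the complex of the two partners. From the separated molecules this step's barrier at B3LYP-D3(BJ)/def2-SVP reads 0.8 kcal/mol; they first bind to a complex 10.8 kcal/mol below them, and from that complex the barriers here are counted. One caution: in a basis of this size each partner borrows the other's basis functions once the two are close, which lowers the complex and the transition state by a few kcal/mol against the separated molecules (basis-set superposition). At B3LYP-D3(BJ)/def2-SVP this step's barrier is 11.6 kcal/mol, at ωB97M-V/def2-TZVP 14.3 kcal/mol: a move by +2.7 kcal/mol. Its class, 112 steps computed alike, has a median of +3.5 kcal/mol for that change, with eight of ten from +2.6 kcal/mol to +4.8 kcal/mol: this step lies inside that span. The barrier at B3LYP-D3(BJ)/def2-SVP with the class's median added came within 1.3 kcal/mol of the barrier at ωB97M-V/def2-TZVP in eight of ten or more of these steps: allow for as much on a next step of the class. This step's own sum, 15.1 kcal/mol, misses its barrier at ωB97M-V/def2-TZVP by 0.8 kcal/mol: within the allowance; taken as it is, the barrier at B3LYP-D3(BJ)/def2-SVP misses that at ωB97M-V/def2-TZVP by 2.7 kcal/mol; this step is one of the 112 steps counted.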